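`[CH:1](=[CH2:4])COc1[c:5]c(C(=O)Nc2cc(ccc2NC(=O)c2ccc(c(O)c2)Br)Cl)ccc1Br`

C4-C5 and C4-C1 are the two bonds to watch here: `[CH:1](=[CH2:4])COc1[c:5]c(C(=O)Nc2cc(ccc2NC(=O)c2ccc(c(O)c2)Br)Cl)ccc1Br>>c1(Cl)cc(c(NC(c2cc(O)c(cc2)Br)=O)cc1)NC(=O)c1[c:5]2c(c(cc1)Br)OC[CH:1][CH2:4]2`. C4-C5 is the one new bond, and no bond breaks as drawn. C4-C1 becomes single. In kind, the step is a closure of a six-membered ring by an aryl radical at an allyl group.

Now, what surrounds the reacting atoms? C5 is the ring carbon with the open valence, and it carries no hydrogen. On one side of it stands the ring carbon bearing the allyloxy oxygen; on the other, the ring carbon bearing the amide carbonyl. Bromine sits on the next ring carbon beyond the oxygen-bearing one. C4 is the terminal methylene of the allyl group. C1 is its inner carbon, tied through a methylene to that oxygen. In the product, C4 is a ring methylene on C5, and C1 is a ring carbon with one hydrogen and the open valence. The far side of the molecule, with the chlorinated ring and the phenol ring, has no bond that changes as drawn.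

How long is the forming bond at the saddle point? And how long is C4-C1 there? The transition state has C4-C5 at 2.27 Å in the transition structure and C4-C1 at 1.35 Å in the transition structure. For comparison, the calculation finds C4-C1 measuring 1.32 Å at the path's start and C4-C1 at 1.49 Å in the path's last minimum. The new bond in the product is C4-C5 at 1.51 Å at the path's product end.

That leaves two questions: how high is the barrier, and what is the energy balance of the step? One convention first: the zero is the path's first minimum, with gas-phase free energy (298 K and 1 atm, low modes after Grimme). Coordinates and energies are those of OrbMol v2, which is a neural network potential. The step has a 7.0 kcal/mol barrier. Across its two sides it comes with a -33.6 kcal/mol reaction energy, between the two end minima. The path was traced from one starting conformer. The potential was fitted to ωB97M-V/def2-TZVPD.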